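`CO[C:3]1=[CH:9][C@@H:4](C)[C:6](=O)[O:5][CH2:8]1`

Start with what sits on the reacting atoms. C3 carries a methoxy group and a double bond to C9, which carries one hydrogen. C4 carries a methyl group and a hydrogen, and it is bonded to C6, the carbonyl carbon of an ester group. C6 is joined through the ring oxygen O5 to C8, a methylene carbon bonded to C3. Each starting structure has one ring of six atoms. The two structures are `CO[C:3]1=[CH:9][C@@H:4](C)[C:6](=O)[O:5][CH2:8]1` and `CO[C:3]1=[CH:9][C@H:4](C)[C:6](=O)[O:5][CH2:8]1`, and they differ only in the configuration at C4. They are mirror images, and either enantiomer can take either path below.

Which bonds change? The two paths share one list. C4-C6 breaks and C8-O5 breaks, and carbon dioxide leaves. O5-C6 rises to a double bond, C4-C9 rises to a double bond and C3-C8 rises to a double bond, while C9-C3 drops to a single bond. The fork lies at C4: whether its methyl group turns outward or inward sets E or Z at the new C4-C9 double bond. The E-alkene path runs `CO[C:3]1=[CH:9][C@@H:4](C)[C:6](=O)[O:5][CH2:8]1>>CO[C:3](/[CH:9]=[CH:4]/C)=[CH2:8].O=[C:6]=[O:5]`, and the Z-alkene path runs `CO[C:3]1=[CH:9][C@H:4](C)[C:6](=O)[O:5][CH2:8]1>>CO[C:3](/[CH:9]=[CH:4]\C)=[CH2:8].O=[C:6]=[O:5]`.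

What should the methyl group on C4 do to each path? From the structures one would expect a boat-like ring at the transition state. The forecaster pictured a diene born in a roughly s-cis shape. The forecaster reasoned that the inner positions on C8 and C4 would then come close together. On the E-alkene path a hydrogen should take the inner position on C4, and the methyl group should point outward. On the Z-alkene path the methyl group would have to take that inner position and would press against the hydrogen on C8. The forecaster thought that this contact would already be partly felt at the transition state. The forecaster expected that the E-alkene path would have the lower barrier, and that a clear gap would separate the two paths.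

Unless something else is named, an energy here is an electronic energy at ωB97M-V/def2-TZVP on geometries from B3LYP-D3(BJ)/def2-SVP in the gas phase, and a barrier is counted from the reactant at its lowest located minimum. The blind forecast that the E-alkene path would have the lower barrier holds: the barrier in electronic energy above the reactant at its lowest located minimum at ωB97M-V/def2-TZVP//B3LYP-D3(BJ)/def2-SVP in the gas phase on the E-alkene path, 49.5 kcal/mol, is lower than that on the Z-alkene path, 55.8 kcal/mol. For the size of the separation, the blind forecast of 2.5 kcal/mol for the gap by which the E-alkene path would lie below the other, both barriers taken in electronic energy above the reactant at its lowest located minimum at ωB97M-V/def2-TZVP//B3LYP-D3(BJ)/def2-SVP in the gas phase, came out 3.8 kcal/mol too small.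

What separates the two barrier heights? The barrier in electronic energy above the reactant at its lowest located minimum at ωB97M-V/def2-TZVP//B3LYP-D3(BJ)/def2-SVP in the gas phase of the E-alkene path lies 6.3 kcal/mol below that of the Z-alkene path. The E-alkene path is favoured over the Z-alkene path, of the paths computed.

Next comes the shape of each transition state: how far have the two breaking bonds gone on each path? The bond orders are of Wiberg's kind, in the IAO basis, at B3LYP-D3(BJ)/def2-SVP. The two bonds to compare are C4-C6 and C8-O5. Along the reaction coordinate, the transition state is central in both paths. At the E-alkene transition state, C8-O5 is further along than C4-C6. Turning to the other path, C8-O5 is further along than C4-C6 at the Z-alkene transition state. Set side by side, the two paths are about the same in the mean share of their change in bond order that the two breaking bonds have made, the share of its change in bond order that C4-C6 has made, the share of its change in bond order that C8-O5 has made and the synchronicity, all at the transition state.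

What do the energies of the geometry calculation itself give? The barrier in electronic energy above the reactant at its lowest located minimum at B3LYP-D3(BJ)/def2-SVP in the gas phase on the E-alkene path, 43.2 kcal/mol, is lower than that on the Z-alkene path, 49.2 kcal/mol.

And the overall step, from the ring to the open chain and carbon dioxide? The reaction energy in electronic energy between the separate, relaxed molecules of the two sides at ωB97M-V/def2-TZVP//B3LYP-D3(BJ)/def2-SVP in the gas phase on the E-alkene path, -1.5 kcal/mol, is lower than that on the Z-alkene path, 1.5 kcal/mol.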